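`N#C[C@@H:9]1[C:8](=O)[CH:3]=[C:1]1Br`

The cyano group sits on C9, a ring carbon that also carries one hydrogen, and C9 stands next to the carbonyl carbon C8 on one side and next to C1 on the other. The bromine sits on C1, and C1 is joined by a double bond to C3, the ring carbon that carries the other hydrogen and closes the ring back to C8. The reactant is a four-membered ring with one ring double bond and one carbonyl group.

The step as drawn is `N#C[C@@H:9]1[C:8](=O)[CH:3]=[C:1]1Br>>N#C/[CH:9]=[C:1](/Br)[CH:3]=[C:8]=O`. Read from the drawing, C8-C9 breaks, and it is the only bond that does. C8-C3 rises to a double bond, C1-C9 rises to a double bond, and C3-C1 drops to a single bond. C9, C1, C3 and C8 now stand in an open chain in that order, with the oxygen still on C8, the cyano group still on C9 and the bromine still on C1. The hydrogens on C3 and C9 stay on their carbons. The step drawn here, read from left to right, is an electrocyclic ring opening of a cyclobutenone to a vinylketene.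

The drawing gives no energy, and two questions stand at the head of the discussion: how high the path climbs and where along it the top lies. The forecaster reasoned from the opening of the parent ring and expected a barrier near that of the parent. The forecaster argued that the cyano group on C9 should stabilize the delocalization developing at the breaking terminus, and that this should take something off the barrier. The bromine on C1 was thought to matter little. The forecaster expected a central transition state, because it assumed that bond breaking and pi reorganization would be coupled and that the product would lie downhill. The forecaster pictured one transition state with no intermediate, and it concluded that the path would run in a single stage.

The calculation is best followed along the path, from the reactant end toward the product end, with the eye on one bond. For the energies that now enter, unless something else is named, an energy here is an electronic energy at B3LYP-D3(BJ)/def2-SVP in the gas phase, and a barrier is counted from the minimum at the reactant end of the path. Throughout, the bond orders are of Wiberg's kind, in the IAO basis. The bond to watch is C8-C9, the ring bond that is lost in this step. Its length and its bond order say how far the opening has come at each place on the path. The first place to look at lies at the start of the stretch in which the bonds change. At 1% of the stretch of the path in which the bonds change the electronic energy at B3LYP-D3(BJ)/def2-SVP in the gas phase is 6.6 kcal/mol above the minimum at the reactant end of the path, with C8-C9 at 1.66 Å (bond order 0.80).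

Where, then, does the top of the path lie? The transition state comes at 57% of the stretch of the path in which the bonds change. For the breaking bond, C8-C9 reaches half of its change at 48% of that stretch. The blind forecast that the transition state would be central does not hold: judged by how far the bond changes have come, the transition state is late.

How high is that top? The calculation gives a barrier in electronic energy above the minimum at the reactant end of the path at B3LYP-D3(BJ)/def2-SVP in the gas phase that comes to 19.2 kcal/mol. Beside it stands a barrier in electronic energy above the minimum at the reactant end of the path at ωB97M-V/def2-TZVP//B3LYP-D3(BJ)/def2-SVP in the gas phase that comes to 22.7 kcal/mol. Concerning that height, the blind forecast of 26.0 kcal/mol for the barrier in electronic energy above the minimum at the reactant end of the path at B3LYP-D3(BJ)/def2-SVP in the gas phase came out 6.8 kcal/mol too high.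

Beyond the top, the place to look at is the same ring bond once more, on the far side of the saddle point. At 74% of the stretch of the path in which the bonds change the electronic energy at B3LYP-D3(BJ)/def2-SVP in the gas phase is 17.1 kcal/mol above the minimum at the reactant end of the path, with C8-C9 at 2.31 Å (bond order 0.22). The point at 74% of that stretch is not the path's end: its energy stands 26.2 kcal/mol above the minimum at the product end of the path. The whole step carries a reaction energy in electronic energy between the minima at the two ends of the path at B3LYP-D3(BJ)/def2-SVP in the gas phase that comes to -9.1 kcal/mol.

What of the shape of the whole path? The blind forecast that the path would run in one stage holds: the path has a single stage.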